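A: Here they stand, `N[CH:10]1[CH2:8][CH:7]1C/[CH:9]=[CH:14]\O>>N/[CH:10]=[CH:8]/[CH:7]1C[CH:9]1[CH2:14]O` as the first reaction and `C=[C:2](O)[O:12][C:4](C(C)N)=[CH2:11]>>C=[C:2](O)[CH2:11][C:4](C(C)N)=[O:12]` as the second reaction.

B: Take the cyclopropane with its amino group and enol arm, and the enol ether with its aminoethyl group: which of the two carries the higher barrier in electronic energy, and is it the same reaction in free energy?

A: Start with the cyclopropane, `N[CH:10]1[CH2:8][CH:7]1C/[CH:9]=[CH:14]\O`. Its ring is built from C10, C8 and C7. C10 bears the amino group and one hydrogen. C8 is the ring methylene, with H8 as one of its two hydrogens. C7 bears one hydrogen and a side chain. That chain opens with an unlabelled methylene carbon and runs on to the double bond between C9 and C14. C14 carries a hydroxy group. The arm is an enol.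

B: Trace H8 on C8, please, and then the ring bond C10-C7.

A: C8-H8 breaks and C14-H8 forms. The hydrogen ends on the carbon that carries the hydroxy group. C10-C7 breaks, and the cyclopropane opens there. C7-C9 forms, and a new three-membered ring closes from C7, C9 and the unlabelled methylene carbon. C10-C8 rises to a double bond. C14-C9 drops to a single bond. Two bonds form and two break, and two further bonds change their order.

B: Describe the molecule at the end of the arrow, with the amino group on C10.

A: It is `N/[CH:10]=[CH:8]/[CH:7]1C[CH:9]1[CH2:14]O`. The three-membered ring is back, but its members are now C7, C9 and the unlabelled methylene carbon. C7 carries the alkene arm of C8 and C10, with the amino group at the end of that arm, an enamine. C9 carries C14, which is now a hydroxymethyl group with the former H8 among its two hydrogens. The enol is gone, and a primary alcohol and an enamine stand in its place and in the place of the old ring amine.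

B: Count the atoms of the ring at the transition state, with H8 in it.

A: The reacting atoms form a ring of six atoms there: C14, H8, C8, C10, C7 and C9.

B: Now O12 in the second reaction.

A: The reactant is `C=[C:2](O)[O:12][C:4](C(C)N)=[CH2:11]`, an ether with O12 between two alkene carbons, C2 and C4. C2 bears a hydroxy group and a double bond to an unlabelled methylene end. C4 bears a double bond to the methylene C11 and an aminoethyl group, whose carbon next to C4 carries a methyl group and the amino group. Each side of O12 is an enol unit, and the one at C2 holds the hydroxy group.

B: Take C2-O12 and tell me where C2 goes.

A: C2-O12 breaks and C2-C11 forms. C2 moves from oxygen to the methylene end of the other alkene. C4-O12 rises to a double bond. C4-C11 drops to a single bond. One bond forms and one breaks, and two further bonds change their order. The reacting atoms form a ring of four atoms at the transition state: C2, O12, C4 and C11.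

B: Give me the product, with the carbonyl at C4.

A: The product is `C=[C:2](O)[CH2:11][C:4](C(C)N)=[O:12]`, a ketone with O12 on C4. C11 is now a methylene link between C2 and C4. The alkene at C2 with its hydroxy group and unlabelled methylene end comes through as drawn, and the aminoethyl group stays on C4. The ether link is gone, and a carbon chain runs in its place from C2 through C11 to C4.

B: Set the two side by side, amino groups and hydroxy groups included.

A: Each drawing counts six carbons and one nitrogen on both sides of the arrow, with one oxygen in the first reaction and two in the second. Each molecule holds one amino group and one hydroxy group from start to end. The cyclopropane reaction keeps a three-membered ring on both sides, though a different one, and the ether reaction is open-chain on both sides. In the cyclopropane reaction an enol becomes an alcohol. In the ether reaction an enol ether becomes a ketone, and the enol at its other end stays an enol.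

B: H8 stands among the changing atoms of the cyclopropane. The changing atoms of the ether are C2, O12, C4 and C11, all of them heavy atoms.

A: For the pair, in the first reaction a hydrogen is among the atoms whose bonds form or break, in the second reaction none is; both start from one molecule and end as one; the two are paired because their electronic barriers lie within 5.0 kcal/mol, their heavy atoms within three, they share no molecule and are not of one class.

B: The amino group on C10 and the hydroxy group on C14 stay where the drawing puts them.

A: The level is ωB97M-V/def2-TZVP on geometries from B3LYP-D3(BJ)/def2-SVP in the gas phase throughout; each barrier is counted from the minimum at the reactant end of the path. Temperature 298.15 K; zero-point and thermal terms from a frequency calculation at B3LYP-D3(BJ)/def2-SVP. The first reaction's barrier in kcal/mol: electronic energy 73.3; with zero-point energy 68.4; enthalpy 68.5; free energy (harmonic, 1 atm) 68.9; free energy (low modes after Grimme, 1 M) 68.7. For the second reaction, in kcal/mol: 72.1 in electronic energy, 69.6 with zero-point energy, 69.5 as an enthalpy, 70.1 as a free energy (harmonic, 1 atm), 69.8 as a free energy (low modes after Grimme, 1 M).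

B: Each drawing holds one molecule left of the arrow and one molecule right of it.

A: A move of the standard state from 1 atm to 1 M changes neither free-energy barrier: one species goes in and one saddle point comes out in each reaction. What is left of the last step once the standard state is set aside, -0.2 in the first reaction and -0.3 kcal/mol in the second, is the low modes' treatment after Grimme. In electronic energy the first reaction's barrier is the higher by 1.2 kcal/mol; in free energy (low modes after Grimme, 1 M) the second reaction's is, by 1.1 kcal/mol: the order has turned round. Zero-point energy gives -2.4, the step to enthalpy +0.2, the step to free energy -0.2 and the last step +0.1 kcal/mol to the first reaction's barrier less the second's: in sum -2.3 kcal/mol, from +1.2 kcal/mol in electronic energy to -1.1 kcal/mol in free energy (low modes after Grimme, 1 M); a plus raises the first reaction's barrier against the second's. Of the four steps zero-point energy moves the gap most; among pairs of this kind (a hydrogen at the changing bonds in one reaction alone; both from one molecule to one) drawn as this one is, computed alike, in which one step leads at all, it is that step in 74 of every 100. With zero-point energy the first reaction's barrier changes by -4.9 and the second reaction's by -2.5 kcal/mol: the lower step, by 2.4 kcal/mol, is the first reaction's.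

B: C8-H8, which breaks, sits at the ring methylene of the cyclopropane, the carbon between the amino-bearing C10 and C7.

A: Counted over each molecule, the first reaction has eleven modes above 2,500 cm-1 in the reactant and ten at the saddle point; the second has eleven and eleven; in both the first count equals the number of bonds to hydrogen atoms; the first reaction has one such mode fewer at its saddle point and one bond to hydrogen that breaks, C8-H8; the second reaction has none fewer and none that breaks.

B: Bonds to hydrogen stand on both drawings at carbon, nitrogen and oxygen; keep them apart from everything else.

A: Split by bond type, the modes above 2,500 cm-1 move the first reaction's barrier by -4.0 and the second's by -0.2 kcal/mol: the first reaction's part is the lower by 3.8 kcal/mol; all other modes together move the first's by -0.9 and the second's by -2.3 kcal/mol.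

B: H8 travels from C8 to C14 over the course of the cyclopropane shift.

A: Set beside the enol ether's shift, in this pair, as in 79 of 100 of its kind, the lower zero-point step is that of the reaction with a hydrogen among the atoms whose bonds form or break; here every pair of the kind is counted, whichever step leads, and only the two zero-point steps are compared. The modes above 2,500 cm-1 are the stretches of the bonds to hydrogen; in the first reaction the hydrogen whose bond breaks has no such stretch at the saddle point, and that stretch's zero-point energy comes off the barrier; all other modes together take back 1.4 kcal/mol of the 3.8 kcal/mol that the modes above 2,500 cm-1 put between the two zero-point steps.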